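`c1coc(/[CH:1]=[CH:9]/[CH:3]=[CH2:7])c1.O=C1C=C(Br)C(=O)[CH:6]=[CH:8]1`

We begin at the whiteboard with the ring of six reacting atoms, C1, C9, C3, C7, C8 and C6, in the step `c1coc(/[CH:1]=[CH:9]/[CH:3]=[CH2:7])c1.O=C1C=C(Br)C(=O)[CH:6]=[CH:8]1>>O=C1C=C(Br)C(=O)[C@@H:6]2[C@H:1](c3ccco3)[CH:9]=[CH:3][CH2:7][C@H:8]12`. The step drawn here, read from left to right, is a Diels-Alder reaction. Reading the drawing, we see that C1, C9, C3 and C7 make up a chain of four carbons, and that C1 carries the five-membered ring with its oxygen. C6 and C8 are the two carbons of the ring double bond with no bromine on it. Two bonds form, C7-C8 and C1-C6. C3-C9 rises to a double bond. C7-C3 drops to a single bond, C9-C1 drops to a single bond, and C8-C6 drops to a single bond. The transition state of this step is endo.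

So we have two questions on the board. How high is the saddle point? And what becomes of that height when we count in another kind of energy?

We need a convention to start from: unless something else is named, barriers are counted from the separated molecules and given in electronic energy, in the gas phase, at ωB97M-V/def2-TZVP//B3LYP-D3(BJ)/def2-SVP. On this footing, the calculation gives a barrier of 10.1 kcal/mol at ωB97M-V/def2-TZVP//B3LYP-D3(BJ)/def2-SVP in the gas phase, in electronic energy, above the separated molecules.

Now we bring in the vibrations of the molecules at rest, and we arrive at a barrier of 11.7 kcal/mol at ωB97M-V/def2-TZVP//B3LYP-D3(BJ)/def2-SVP in the gas phase, in electronic energy with zero-point energy, above the separated molecules. As a shift, the barrier, counted from the separated molecules, rises by 1.6 kcal/mol when electronic energy with zero-point energy takes the place of electronic energy at B3LYP-D3(BJ)/def2-SVP in the gas phase.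

The next rung is enthalpy. The enthalpy of activation is the heat taken up at constant pressure in going from the reactants to the transition state. For our step we write down a barrier of 11.0 kcal/mol at ωB97M-V/def2-TZVP//B3LYP-D3(BJ)/def2-SVP in the gas phase, in enthalpy, above the separated molecules. Seen as a shift, the barrier, counted from the separated molecules, moves by 0.9 kcal/mol when enthalpy takes the place of electronic energy at B3LYP-D3(BJ)/def2-SVP in the gas phase: the two values count as about the same.

Then we turn to free energy. Here we write a barrier of 26.0 kcal/mol at ωB97M-V/def2-TZVP//B3LYP-D3(BJ)/def2-SVP in the gas phase, in free energy (harmonic, 1 atm), above the separated molecules. Looked at as a shift, the barrier, counted from the separated molecules, rises by 15.9 kcal/mol when free energy (harmonic, 1 atm) takes the place of electronic energy at B3LYP-D3(BJ)/def2-SVP in the gas phase.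

What happens when we treat the low modes differently? The board now shows a barrier of 27.0 kcal/mol at ωB97M-V/def2-TZVP//B3LYP-D3(BJ)/def2-SVP in the gas phase, in free energy (low modes after Grimme, 1 atm), above the separated molecules.

And what of the standard state? With the harmonic treatment, we reach a barrier of 24.2 kcal/mol at ωB97M-V/def2-TZVP//B3LYP-D3(BJ)/def2-SVP in the gas phase, in free energy (harmonic, 1 M), above the separated molecules. With the other treatment of the low modes, we reach a barrier of 25.1 kcal/mol at ωB97M-V/def2-TZVP//B3LYP-D3(BJ)/def2-SVP in the gas phase, in free energy (low modes after Grimme, 1 M), above the separated molecules. As a shift, the barrier, counted from the separated molecules, rises by 15.0 kcal/mol when free energy (low modes after Grimme, 1 M) takes the place of electronic energy at B3LYP-D3(BJ)/def2-SVP in the gas phase.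

Where does the step lead? The calculation finds a -30.2 kcal/mol reaction energy at B3LYP-D3(BJ)/def2-SVP in the gas phase, in electronic energy, between the minima at the two ends of the path. We also have a -39.1 kcal/mol reaction energy at ωB97M-V/def2-TZVP//B3LYP-D3(BJ)/def2-SVP in the gas phase, in electronic energy, between the minima at the two ends of the path.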